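Reaction for these notes: `c1c2c([n:6]cc1-c1c(N)cccc1)[nH]nc2-c1ccc(OC)cc1.C[CH2:1][Br:8]>>C[CH2:1][n+:6]1c2c(c(-c3ccc(cc3)OC)n[nH]2)cc(c1)-c1ccccc1N.[Br-:8]`.

The forecaster's first thought was that N6 should attack C1 from the rear and expel bromide in a single displacement. It reasoned that two neutral molecules become an ion pair here, with nothing around them to ease the growing charges. N6 was thought to be a moderately good nucleophile. The forecaster argued that the aryl groups and the large polarizable framework would help spread the developing positive charge. The forecaster pictured the acidic ring hydrogen near N6 leaning toward the departing bromide. That contact should give electrostatic stabilization that a plain pyridine would lack. The methyl group on C1 should work the other way, adding energy compared with a methyl carbon. For the barrier, the forecaster reasoned from a plain pyridine and a primary bromide as its baseline. It judged that the strong dipole and polarizability of this large substrate would pull the transition state down from there. On geometry, the forecaster reasoned that the bromide had to be far gone before the charge separation is repaid. It expected C1-Br8 to be clearly stretched at the transition state, and it expected N6-C1 to be fairly well formed but clearly longer than the final bond.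

Back to the drawing. The substrate is a fused bicycle of a five-membered and a six-membered ring, with a methoxyphenyl group on the five-membered ring and an aminophenyl group on the six-membered ring. The bromoethane is a two-carbon chain with C1 bearing Br8. In the product, N6 bears the formal positive charge, C1 is bonded to it, and Br8 is a bromide anion.

What happens here is a displacement of halide from an alkyl halide by a pyridine-type nitrogen.

The geometries and energies are those of OrbMol v2, which is a neural network potential.

For every energy below, gas-phase electronic energy is meant, measured from the separate molecules, save where noted.

The saddle point carries a 31.1 kcal/mol barrier. The blind guess of 21.0 kcal/mol for the barrier came out 10.1 kcal/mol too low. The path was traced from a single starting conformer.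

GFN2-xTB yielded charges and Wiberg bond orders.

Bond lengths next. The optimised structures have C1-Br8 of length 1.95 Å at the reactant end of the path and C1-Br8 measuring 2.54 Å in the transition structure. The guess of 2.50 Å for C1-Br8 came out 0.04 Å too short. The saddle point also has a C1-Br8 bond order of 0.49.

On the nitrogen side, the same picture has an N6-C1 bond order of 0.38. The calculation shows N6-C1 at 1.48 Å in the path's last minimum, and it gives N6-C1 at 1.92 Å at the transition state. The guess of 2.03 Å for N6-C1 lay 0.11 Å too long. The potential imitates ωB97M-V/def2-TZVPD.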